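The bonds to be made and broken carry their atom labels in the reaction as drawn: `Fc1ccc(-c2cccc[n:2]2)cc1.C[C:1](=[O:8])[O:3][OH:7]>>Fc1ccc(-c2cccc[n+:2]2[O-:7])cc1.C[C:1]([OH:8])=[O:3]`. The step drawn here, read from left to right, is an oxidation of a pyridine at nitrogen to its N-oxide by a peracid. Two bonds form, N2-O7 and H7-O8, and two break, O7-H7 and O7-O3. The molecule that takes up oxygen is built on a six-membered pyridine ring with N2 as its ring nitrogen. In this reactant N2 is bonded to two ring carbons and to no further atom. One of those carbons carries a phenyl ring, joined through a single carbon-carbon bond, and the phenyl ring bears a fluorine at the position para to that junction. The other carbon next to N2 carries hydrogen. The oxidant is peracetic acid: C1 carries a methyl group, a double bond to O8 and a single bond to O3, and the chain runs on from O3 through O7 to H7. O7 passes from O3 to N2 and becomes the third neighbour of N2, with a formal negative charge on O7 and a formal positive charge on N2. These two charges balance, leaving that product neutral overall. H7 passes from O7 to O8. At C1, C1-O8 drops to a single bond and O3-C1 rises to a double bond. In the acetic acid formed, O3 is the carbonyl oxygen and O8 is the hydroxyl oxygen. No structure was relaxed in a solvent model: each such model acts on the gas-phase geometries as they are; every barrier is taken from the separated molecules; the level is B3LYP-D3(BJ)/def2-SVP throughout, and the kind of energy is electronic. From the gas phase to a conductor-like polarizable continuum model of toluene this step's barrier goes from 11.6 kcal/mol to 9.5 kcal/mol: the change of medium shifts the barrier by -2.1 kcal/mol. Taking the 57 counted steps of the class together, the shift of the barrier has -2.4 kcal/mol as its median and -2.8 kcal/mol to -1.7 kcal/mol as the span of eight in ten; this step, itself counted, lies within that span. Where a further step of this class comes in, the class's rule gives that step's barrier in the conductor-like model of toluene as the one in the gas phase less 2.4 kcal/mol, in most cases within 0.7 kcal/mol (so far does the span reach from its median); what the margin covers is the shift's spread among the counted steps, not a model's error. For the step at hand, 11.6 kcal/mol less 2.4 kcal/mol gives 9.2 kcal/mol, while the conductor-like model of toluene gives 9.5 kcal/mol; the gap, 0.3 kcal/mol, lies inside the margin; the barrier in the gas phase, left as it is, lies 2.1 kcal/mol from the value computed in the conductor-like model of toluene.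

How often such an estimate holds was counted on some computed cases of the class; for further cases it may hold less often.

For steps of this kind the more reliable ωB97M-V/def2-TZVP puts the gas-phase barrier about 11 kcal/mol higher than B3LYP-D3(BJ)/def2-SVP does, which would make it about 23 kcal/mol for this step.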